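What barrier does the step `O=C[C:8]1=[C:5](Cl)[C@H:3]2CC[C@@H:1]1[C:6]2=[O:9]>>O=C[C:8]1=[CH:1]CC[CH:3]=[C:5]1Cl.[C-:6]#[O+:9]` have, and what does its transition state look like?

The forecaster's first thought on seeing these structures was that the one-carbon bridge C6 would leave with O9 as carbon monoxide in one event. The step drawn here, read from left to right, is a cheletropic loss of carbon monoxide from a cyclic ketone to a diene. The reactant holds a six-membered carbon ring spanned by a one-carbon ketone bridge. The bridge carbon C6 is bonded to C1 and C3, and it carries O9. C8 bears the aldehyde group and C5 bears the chlorine, with C5 and C8 joined by the ring double bond. On the product side stands the diene `O=C[C:8]1=[CH:1]CC[CH:3]=[C:5]1Cl` beside `[C-:6]#[O+:9]`. C1-C6 and C3-C6 break, C3-C5 rises to a double bond, C8-C1 rises to a double bond, C6-O9 rises to a triple bond, and C5-C8 drops to a single bond.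

The forecaster reasoned that the expelled carbon monoxide and the new conjugated system would give the step a strong driving force. It reasoned that the aldehyde group and the chlorine would extend the conjugation of the forming diene. The transition state should thus gain stabilisation relative to the reactant, and the climb should be eased. The forecaster argued that a strongly exothermic step with an eased climb should have an early transition state, with the carbon monoxide fragment still attached and the diene partly formed. It reasoned, mistakenly, that electron density developing at C1 would spread into the aldehyde carbonyl on C8; C8 is the middle carbon of the allyl unit, so such density would spread to C5 instead. It expected C1-C6 to be somewhat more stretched than C3-C6 at the saddle point.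

The level is ωB97M-V/def2-TZVP//B3LYP-D3(BJ)/def2-SVP in the gas phase and the energies are given in enthalpy, unless something else is named; a barrier is counted from the minimum at the reactant end of the path. For the climb itself, the calculation has a 34.7 kcal/mol barrier in enthalpy above the minimum at the reactant end of the path at ωB97M-V/def2-TZVP//B3LYP-D3(BJ)/def2-SVP in the gas phase. The blind forecast of 19.0 kcal/mol for the barrier in enthalpy above the minimum at the reactant end of the path at ωB97M-V/def2-TZVP//B3LYP-D3(BJ)/def2-SVP in the gas phase was 15.7 kcal/mol too low. Next comes a 4.9 kcal/mol reaction energy in enthalpy between the minima at the two ends of the path at ωB97M-V/def2-TZVP//B3LYP-D3(BJ)/def2-SVP in the gas phase. The forecast of a strongly exothermic step does not hold at this level, where the step is endothermic. The path has a single stage.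

Turning to the breaking bonds, the path opens with C3-C6 at 1.56 Å at the reactant end of the path and reaches C3-C6 at 2.29 Å at the transition state. The forecast of 2.10 Å for C3-C6 was 0.19 Å too short. Its partner opens with C1-C6 at 1.54 Å at the reactant end of the path and arrives at C1-C6 at 1.99 Å at the transition state. The forecast of 2.18 Å for C1-C6 was 0.19 Å too long. Side by side, C1-C6 at the transition state, 1.99 Å, is shorter than C3-C6, 2.29 Å.

By bond order is meant the Wiberg bond order in the IAO basis, by charge the IAO charge, at B3LYP-D3(BJ)/def2-SVP. Around the ring stand a bond order of 1.46 for C3-C5 at the transition state, a bond order of 1.29 for C8-C1 and a bond order of 1.29 for C5-C8. The leaving carbonyl shows a bond order of 2.28 for C6-O9. The bridge carbon starts with a charge of 0.40 e on C6 at the reactant end of the path and reaches a charge of 0.21 e on C6 at the transition state. The bond order of C3-C6 at the transition state, 0.29, is smaller than that of C1-C6, 0.45. How far have they come? C3-C6 has covered 68% of the way to its product bond order at the transition state, and C1-C6 has covered 51% of the way to its product bond order. The two breaking bonds have made 59% of their change in bond order on average. At the transition state, C1-C6 is less advanced than C3-C6. The blind forecast that the transition state would be early does not hold: the saddle point is central.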